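Which of the two new bonds of this step changes first, and how high is the barrier to making them?

The step to be judged is `O=[C:9]=[C:7](F)F.C[Si](C)(C)[C:1]#[C:3]C(F)(F)F>>C[Si](C)(C)[C:1]1=[C:3](C(F)(F)F)[C:7](F)(F)[C:9]1=O`. The step drawn here, read from left to right, is a [2+2] cycloaddition of a ketene with an alkyne to a cyclobutenone. Partner A is `O=[C:9]=[C:7](F)F`, which bears C7 and C9, and partner B is `C[Si](C)(C)[C:1]#[C:3]C(F)(F)F`, which bears C1 and C3.

Start from the drawing. C7-C3 and C9-C1 form, and the drawn product has a four-membered ring. C7-C9 is a double bond on the left and a single bond on the right, and C1-C3 is a triple bond on the left and a double bond on the right. C7 carries two fluorine atoms and C9 carries the carbonyl oxygen, while C1 carries the trimethylsilyl group and C3 carries the trifluoromethyl group. The drawing leaves several things open. Do the bonds change in one stage or in two? Does one new bond move first? Which partner gives electrons?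

For all that comes next, the bond orders are of Wiberg's kind, in the IAO basis and the charges are IAO charges, at B3LYP-D3(BJ)/def2-SVP. Along the path the bonds change in one stage. As for the sequence, along the path C9-C1 changes before C7-C3.

How does the top of the path look? The optimised structure there has lengths of 2.67 Å for C7-C3 and 1.88 Å for C9-C1 at the transition state. The motion across the top has a single imaginary frequency of 240i cm-1, and C9-C1 makes up 92% of the stretching of the two forming bonds in the imaginary mode.

How far has each new bond come? C9-C1 has made 41% of its change in bond order at the transition state, and C7-C3 has made 11% of its change in bond order. The two old bonds stand at a C7-C9 bond order of 1.42 and a C1-C3 bond order of 2.38. Where on the path does this structure lie? On average the two forming bonds stand at 26% of their change in bond order, and the saddle point is early.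

Now the electrons. Partner B has given up 0.19 e of charge at the transition state. The atom C1 of partner B carries -0.27 e on C1 at the reactant end of the path, then -0.23 e on C1 at the transition state. The frontier orbitals of the two partners stand beside this: the gap from the HOMO of partner A to the LUMO of partner B at B3LYP-D3(BJ)/def2-SVP, 6.1 eV, is larger than the gap from the HOMO of partner B to the LUMO of partner A at B3LYP-D3(BJ)/def2-SVP, 5.4 eV.

How high is the climb? The setting, unless another is named: electronic energy, ωB97M-V/def2-TZVP//B3LYP-D3(BJ)/def2-SVP, the gas phase, with a barrier measured from the complex of the two partners. For this step the calculation gives a 12.9 kcal/mol barrier at ωB97M-V/def2-TZVP//B3LYP-D3(BJ)/def2-SVP in the gas phase, in electronic energy, above the complex of the two partners. Does a continuum of acetonitrile change the picture? At B3LYP-D3(BJ)/def2-SVP, in electronic energy, the SMD (solvation model based on density) continuum model of acetonitrile in place of the gas phase lowers the barrier, counted from the complex of the two partners, by 2.0 kcal/mol.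

Where does the step end? The computed value for the whole step is a -63.2 kcal/mol reaction energy at ωB97M-V/def2-TZVP//B3LYP-D3(BJ)/def2-SVP in the gas phase, in electronic energy, between the minima at the two ends of the path.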